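In `CC[C:8]1=[C:9](Cl)[C@@H:2]2CC[C@H:3]1[C:6]2=[O:7]>>CC[C:8]1=[CH:3]CC[CH:2]=[C:9]1Cl.[C-:6]#[O+:7]`, the bonds that have to break are C2-C6 and C3-C6. No new bond joins two atoms that were apart in the reactant; the other changes happen between atoms already bonded. C2-C9 rises to a double bond, C8-C3 rises to a double bond, and C9-C8 drops to a single bond. C6-O7 is drawn double on the left and triple on the right. In the reactant, the carbonyl carbon C6 bridges C2 and C3, while C9 carries the chlorine and C8 the ethyl group. On the right, a six-membered ring remains, and C6 leaves with O7 as carbon monoxide.

The step drawn here, read from left to right, is a cheletropic loss of carbon monoxide from a cyclic ketone to a diene.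

The saddle point of this step and the minima on both sides were optimised at B3LYP-D3(BJ)/def2-SVP, and each other level in this account is a single point on those geometries. What barrier does each level assign to this one saddle point? What reaction energy does each level assign to the step? And how far, and in which direction, does each single point stand from the geometry's own level?

The level is B3LYP-D3(BJ)/def2-SVP in the gas phase and the energies are given in electronic energy, unless something else is named; a barrier is counted from the reactant at its lowest located minimum. The reference figure for the step is a barrier in electronic energy above the reactant at its lowest located minimum at B3LYP-D3(BJ)/def2-SVP in the gas phase that comes to 35.0 kcal/mol. The first single point returns a barrier in electronic energy above the reactant at its lowest located minimum at B3LYP/6-31G(d)//B3LYP-D3(BJ)/def2-SVP in the gas phase that comes to 34.5 kcal/mol. Next comes a barrier in electronic energy above the reactant at its lowest located minimum at PBE0-D3(BJ)/def2-SVP//B3LYP-D3(BJ)/def2-SVP in the gas phase that comes to 41.9 kcal/mol. Another single point supplies a barrier in electronic energy above the reactant at its lowest located minimum at ωB97X-D/6-311+G(d,p)//B3LYP-D3(BJ)/def2-SVP in the gas phase that comes to 41.2 kcal/mol. The one after it supplies a barrier in electronic energy above the reactant at its lowest located minimum at ωB97X-D/def2-TZVP//B3LYP-D3(BJ)/def2-SVP in the gas phase that comes to 40.9 kcal/mol. The remaining single point returns a barrier in electronic energy above the reactant at its lowest located minimum at ωB97M-V/def2-TZVP//B3LYP-D3(BJ)/def2-SVP in the gas phase that comes to 38.6 kcal/mol.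

Now the reaction energies, taken in the same sequence. The reference figure here is an 11.5 kcal/mol reaction energy in electronic energy between the separate, relaxed molecules of the two sides at B3LYP-D3(BJ)/def2-SVP in the gas phase. The first single point returns an 8.1 kcal/mol reaction energy in electronic energy between the separate, relaxed molecules of the two sides at B3LYP/6-31G(d)//B3LYP-D3(BJ)/def2-SVP in the gas phase. Next comes a 22.4 kcal/mol reaction energy in electronic energy between the separate, relaxed molecules of the two sides at PBE0-D3(BJ)/def2-SVP//B3LYP-D3(BJ)/def2-SVP in the gas phase. Another single point supplies a 12.2 kcal/mol reaction energy in electronic energy between the separate, relaxed molecules of the two sides at ωB97X-D/6-311+G(d,p)//B3LYP-D3(BJ)/def2-SVP in the gas phase. The one after it supplies an 11.2 kcal/mol reaction energy in electronic energy between the separate, relaxed molecules of the two sides at ωB97X-D/def2-TZVP//B3LYP-D3(BJ)/def2-SVP in the gas phase. The remaining single point returns an 8.6 kcal/mol reaction energy in electronic energy between the separate, relaxed molecules of the two sides at ωB97M-V/def2-TZVP//B3LYP-D3(BJ)/def2-SVP in the gas phase.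

That leaves the third question, which concerns the barrier alone, and each single point can now be set beside the geometry's own level. Going from B3LYP-D3(BJ)/def2-SVP to B3LYP/6-31G(d)//B3LYP-D3(BJ)/def2-SVP, in electronic energy in the gas phase, moves the barrier, counted from the reactant at its lowest located minimum, by 0.5 kcal/mol, which counts as about the same. In the next case, going from B3LYP-D3(BJ)/def2-SVP to PBE0-D3(BJ)/def2-SVP//B3LYP-D3(BJ)/def2-SVP, in electronic energy in the gas phase, raises the barrier, counted from the reactant at its lowest located minimum, by 6.9 kcal/mol. For the third single point, going from B3LYP-D3(BJ)/def2-SVP to ωB97X-D/6-311+G(d,p)//B3LYP-D3(BJ)/def2-SVP, in electronic energy in the gas phase, raises the barrier, counted from the reactant at its lowest located minimum, by 6.2 kcal/mol. For the fourth, going from B3LYP-D3(BJ)/def2-SVP to ωB97X-D/def2-TZVP//B3LYP-D3(BJ)/def2-SVP, in electronic energy in the gas phase, raises the barrier, counted from the reactant at its lowest located minimum, by 5.9 kcal/mol. Finally, going from B3LYP-D3(BJ)/def2-SVP to ωB97M-V/def2-TZVP//B3LYP-D3(BJ)/def2-SVP, in electronic energy in the gas phase, raises the barrier, counted from the reactant at its lowest located minimum, by 3.6 kcal/mol.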